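Look at the board and start with what sits around the reacting atoms. On the left you have `[CH:6]#[N+:4][CH2-:3]`, a chain of three heavy atoms. C6 carries one hydrogen and a triple bond to N4, which bears a formal positive charge. N4 is joined to C3, a methylene end with a formal negative charge. The other partner is `C[C:8]#[C:1]c1cccc([N+](=O)[O-])c1`, and its triple bond runs between C8 and C1. C8 carries a methyl group. C1 carries a benzene ring, and that ring has a nitro group in the meta position.

Now write the whole step down, as drawn: `[CH:6]#[N+:4][CH2-:3].C[C:8]#[C:1]c1cccc([N+](=O)[O-])c1>>C[C:8]1=[C:1](c2cccc([N+](=O)[O-])c2)[CH:6]=[N:4][CH2:3]1`. As drawn, from left to right, this step is a 1,3-dipolar cycloaddition of a nitrile ylide to an alkyne.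

Read the right-hand side carefully. The molecule `C[C:8]1=[C:1](c2cccc([N+](=O)[O-])c2)[CH:6]=[N:4][CH2:3]1` holds a five-membered ring with one nitrogen in it. Two bonds form, C6-C1 and C3-C8. You can see the pairing straight from the labels: the carbon with the aryl ring, C1, goes to C6, and the carbon with the methyl group, C8, goes to C3. C1-C8 and N4-C6 are each drawn triple on the left and double on the right. The formal charges on N4 and C3 are gone on the right, while the nitro group keeps its own pair on both sides.

You need two conventions for the numbers from here on. For energies, read every energy as electronic energy at B3LYP-D3(BJ)/def2-SVP in the gas phase unless the sentence names something else, and every barrier as measured from the complex of the two partners. For the bonds, bond orders are Wiberg bond orders in the IAO basis and charges are IAO charges.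

Now follow the path from the reactant end, with your eye on the two new bonds. What separates C6 from C1, and C3 from C8, at a point on the climb? The point at 25% of the stretch of the path in which the bonds change has an electronic energy at B3LYP-D3(BJ)/def2-SVP in the gas phase of 14.0 kcal/mol above the complex of the two partners, with 2.52 Å for C6-C1 (bond order 0.17), 2.39 Å for C3-C8 (0.22).

Where does the transition state lie? The transition state is reached at 26% of the stretch of the path in which the bonds change.

How high is it? The calculation gives a barrier above the complex of the two partners, in electronic energy at B3LYP-D3(BJ)/def2-SVP in the gas phase that comes to 14.1 kcal/mol. Right beside it stands a barrier above the complex of the two partners, in electronic energy at ωB97M-V/def2-TZVP//B3LYP-D3(BJ)/def2-SVP in the gas phase that comes to 14.2 kcal/mol.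

How far has the bond order moved at the transition state? At the transition state the two forming bonds stand, on average, at 20% of their change in bond order; under 40% counts as early and over 60% as late, so it is early; the per cent of the stretch measures something else, the place on the way. The path runs in one stage.

And what do the same two pairs of atoms show on the far side of the barrier? The point at 77% of the stretch of the path in which the bonds change has an electronic energy at B3LYP-D3(BJ)/def2-SVP in the gas phase of 33.6 kcal/mol below the complex of the two partners, with 1.93 Å for C6-C1 (bond order 0.78), 1.74 Å for C3-C8 (0.89). At 77% of that stretch the path is not yet at its end: the energy there lies 50.1 kcal/mol above the minimum at the product end of the path. The step has a reaction energy between the minima at the two ends of the path, in electronic energy at B3LYP-D3(BJ)/def2-SVP in the gas phase that comes to -83.7 kcal/mol.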